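This case turns on one group. Two nitrile sulfides, `[CH:6]#[N+:9][S-:2]` and `C[C:6]#[N+:9][S-:2]`, each add to the ring double bond of `COC1=CCCC1=O`. They differ only at C6, the carbon of the dipole, which bears hydrogen in one member and methyl in the other. With its reacting atoms labelled, the hydrogen member reads `[CH:6]#[N+:9][S-:2].CO[C:1]1=[CH:4]CCC1=O>>CO[C@:1]12C(=O)CC[C@H:4]1[S:2][N:9]=[CH:6]2`. C1, one end of the ring double bond, carries the methoxy group and is bonded to the ring carbonyl carbon. C4, the other end, carries a single hydrogen. Two bonds form, C6-C1 and S2-C4, and a new ring closes across the old double bond. The varied group therefore sits on an atom that gains a bond, and the partner of that atom in the new bond is C1. As drawn, C1 ends with four neighbours: the methoxy oxygen, the carbonyl carbon, C4 and C6.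

From these structures the forecaster reasoned that the decisive point would be C6-C1, forming at a carbon on its way to becoming quaternary. It reasoned that a methyl group on C6 would stand right where the two molecules must come closest. The forecaster judged the electronic effects of the methyl group to be small and roughly self-cancelling. It expected the hydrogen member to have the lower barrier, and it expected the methyl member to lie above it by a gap arising mostly around C6-C1.

Unless something else is named, an energy here is an electronic energy at ωB97M-V/def2-TZVP on geometries from B3LYP-D3(BJ)/def2-SVP in the gas phase, and a barrier is counted from the separated molecules. On the direction of the effect, the blind forecast that the hydrogen member would have the lower barrier does not hold: the barrier in electronic energy above the separated molecules at ωB97M-V/def2-TZVP//B3LYP-D3(BJ)/def2-SVP in the gas phase for the methyl member, 8.5 kcal/mol, is lower than that for the hydrogen member, 11.8 kcal/mol. The blind forecast of 2.0 kcal/mol for the gap by which the hydrogen member would lie below the other, both barriers taken in electronic energy above the separated molecules at ωB97M-V/def2-TZVP//B3LYP-D3(BJ)/def2-SVP in the gas phase, came out 5.3 kcal/mol too large. Between the two members, the barrier in electronic energy above the separated molecules at ωB97M-V/def2-TZVP//B3LYP-D3(BJ)/def2-SVP in the gas phase of the methyl member lies 3.3 kcal/mol below that of the hydrogen member.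

The group stands on C6. The next bond to ask about is C6-C1. In the optimised saddle points, C6-C1 at the transition state of the methyl member, 2.19 Å, is shorter than that bond at the transition state of the hydrogen member, 2.28 Å. At the sulfur end, S2-C4 at the transition state of the hydrogen member, 2.58 Å, is longer than that bond at the transition state of the methyl member, 2.50 Å. How far the bonds have come is a separate question from how long they are. By bond order is meant the Wiberg bond order in the IAO basis, at B3LYP-D3(BJ)/def2-SVP. On that measure, the two members are about the same in the mean share of their change in bond order that the two forming bonds have made and the synchronicity, all at the transition state. As for the place on the path, the transition state is early in both members. At the end of the step, with the new ring closed, the reaction energy in electronic energy between the separate, relaxed molecules of the two sides at ωB97M-V/def2-TZVP//B3LYP-D3(BJ)/def2-SVP in the gas phase for the hydrogen member, -43.7 kcal/mol, is lower than that for the methyl member, -42.2 kcal/mol. Beside these stands a second pair of barriers: the barrier in electronic energy above the separated molecules at B3LYP-D3(BJ)/def2-SVP in the gas phase for the methyl member, 3.9 kcal/mol, is lower than that for the hydrogen member, 6.5 kcal/mol.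

Does the barrier go along with the C6-C1 distance at the transition state?

In this pair the lower barrier in electronic energy above the separated molecules at ωB97M-V/def2-TZVP//B3LYP-D3(BJ)/def2-SVP in the gas phase goes with the shorter C6-C1 distance at the transition state.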